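`COC(=O)[C@:5]12C[C@](C)(CO)[C@H:7]([CH:2]=[CH:4]1)[O:1][C:9]2=O`

On the left-hand structure, C5 carries the methyl ester and is bonded to C9, the lactone carbonyl carbon. C7 carries one hydrogen and the ring oxygen O1. C5 and C7 are linked by the alkene carbons C4 and C2, by C9 and O1, and by the methylene next to the carbon bearing the methyl and hydroxymethyl groups. The step as drawn is `COC(=O)[C@:5]12C[C@](C)(CO)[C@H:7]([CH:2]=[CH:4]1)[O:1][C:9]2=O>>COC(=O)[C:5]1=[CH:4][CH:2]=[CH:7][C@@](C)(CO)C1.O=[C:9]=[O:1]`.

As drawn, from left to right, this step is a retro-Diels-Alder loss of carbon dioxide from the bicyclic adduct of a 2-pyrone and an alkene.

Reading the drawing, C5-C9 and C7-O1 break, and C9 and O1 leave as carbon dioxide. C4-C2 drops to a single bond, while C5-C4 and C2-C7 each rise to a double bond. O1-C9 rises to a double bond as well.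

From the structures one would expect the two breaking bonds to behave differently. The forecaster reasoned that C7-O1 would change first, since its oxygen could take on carboxylate-like character as density moved from C7 toward the new diene. C5-C9 was thought to be stiffer and to catch up only past the transition state. The forecaster reasoned that losing a very stable small molecule would pull the transition state toward the reactant side. The forecaster concluded that the amount of bond breaking needed would keep it from being very early, so a central transition state should result. The forecaster expected one transition state and no intermediate, and it concluded that the path would run in one stage. The forecaster reasoned from the quaternary bridgehead with its ester to a figure for the barrier.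

On to the calculation: unless something else is named, an energy here is an electronic energy at B3LYP-D3(BJ)/def2-SVP in the gas phase, and a barrier is counted from the minimum at the reactant end of the path. Bond orders are Wiberg bond orders in the IAO basis.

Take C5-C9 and C7-O1: 5% into the stretch of the path in which the bonds change, the electronic energy at B3LYP-D3(BJ)/def2-SVP in the gas phase stands at 9.4 kcal/mol above the minimum at the reactant end of the path; C5-C9 is 1.55 Å long (bond order 0.88), C7-O1 is 1.65 Å long (0.79).

Where does the transition state lie? The transition state lies at 51% of the stretch of the path in which the bonds change.

How far have the two breaking bonds moved at that point? The blind forecast that the transition state would be central holds: the two breaking bonds have made 54% of their change in bond order at the transition state, on average: by that measure (under 40% early, over 60% late) it is central; where it lies on the way, in per cent of the stretch, is another measure.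

Do C5-C9 and C7-O1 change together or one after the other? C7-O1 reaches half of its change at 39% of the stretch of the path in which the bonds change, and C5-C9 reaches half of its change at 57% of that stretch. The blind forecast that C7-O1 would change before C5-C9 along the path holds: along the path C7-O1 changes before C5-C9.

The forecast that the path would run in one stage holds: the path has a single stage.

How high is the barrier? The calculation gives a barrier in electronic energy above the minimum at the reactant end of the path at ωB97M-V/def2-TZVP//B3LYP-D3(BJ)/def2-SVP in the gas phase that comes to 36.0 kcal/mol. The path's own profile has a barrier in electronic energy above the minimum at the reactant end of the path at B3LYP-D3(BJ)/def2-SVP in the gas phase that comes to 28.8 kcal/mol. The blind forecast of 31.0 kcal/mol for the barrier in electronic energy above the minimum at the reactant end of the path at B3LYP-D3(BJ)/def2-SVP in the gas phase came out 2.2 kcal/mol too high.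

Back to C5-C9 and C7-O1 on the far side: 97% into the stretch of the path in which the bonds change, the electronic energy at B3LYP-D3(BJ)/def2-SVP in the gas phase stands at 8.2 kcal/mol above the minimum at the reactant end of the path; C5-C9 is 2.40 Å long (bond order 0.07), C7-O1 is 2.40 Å long (0.03).

The point at 97% of that stretch is not the path's end: its energy stands 22.6 kcal/mol above the minimum at the product end of the path. The step has a reaction energy of -14.4 kcal/mol in electronic energy between the minima at the two ends of the path at B3LYP-D3(BJ)/def2-SVP in the gas phase.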